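The first reaction is `C/[C:4](N=O)=[CH:1]\[NH2:10]>>C[CH:4](N=O)[C-:1]=[NH2+:10]`, and the second reaction is `[H]\N=[CH:12]/[C:8](=[C:9](O)/C=N/[H])[NH2:2]>>[H]/N=[CH:12]\[C:9](O)(/C=N/[H])[C-:8]=[NH2+:2]`. I take neither arrow on trust, so each drawing gets checked atom by atom before any figure is admitted.

The first reaction starts from an open-chain molecule of six heavy atoms. Its backbone is a carbon-carbon double bond, C4-C1. C4 carries a methyl group and a nitroso group. C1 carries an amino group, through N10, and one hydrogen, H1. One molecule goes in, every atom neutral as drawn, and one molecule comes out. Now the two sides, atom by atom. H1 starts on C1 and ends on C4. So C1-H1 breaks and C4-H1 forms. Those are the one bond made and the one bond broken; the other two changes are changes of order. C4-C1 drops to a single bond. N10-C1 rises to a double bond. On the right, C4 has four neighbours: the methyl carbon, the nitroso nitrogen, the former H1 and C1. C1 has two neighbours left, C4 and N10, and it is drawn with a formal minus charge, while N10 is drawn with a formal plus charge and still has both its hydrogens. The methyl group and the nitroso group pass through unchanged. Nothing has left the molecule: the same six heavy atoms stand on both sides. So the right side has two things the left side lacks: a carbon with four neighbours at C4, and a pair of opposite formal charges across N10-C1.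

Each barrier is counted from the minimum at the reactant end of the path; all stand at ωB97M-V/def2-TZVP on geometries from B3LYP-D3(BJ)/def2-SVP in the gas phase. The bonds to hydrogen on the left can be counted off the drawing: three in the methyl group, two on N10, and C1-H1, six in all. The right side has the same count, with C4-H1 in place of C1-H1. Zero-point and thermal terms come from a frequency calculation at B3LYP-D3(BJ)/def2-SVP, at 298.15 K. At the transition state three of the four named atoms, C4, C1 and H1, form a ring, and N10-C1 lies outside it. The first reaction's barrier in kcal/mol: electronic energy 68.8; with zero-point energy 65.4; enthalpy 65.2; free energy (harmonic, 1 atm) 65.5; free energy (low modes after Grimme, 1 M) 65.5.

The second reaction starts from another open-chain molecule, this one of eight heavy atoms. Its backbone is again a carbon-carbon double bond, C9-C8. C8 carries an amino group, through N2, and an imine group, through C12. C9 carries a hydroxyl group and another imine group, which bears no label. Each imine group is a carbon with one hydrogen, double-bonded to a nitrogen with one hydrogen. Here too one molecule goes in, every atom neutral as drawn, and one molecule comes out. Atom by atom again: C12 starts on C8 and ends on C9, and it brings its imine group along. So C8-C12 breaks and C9-C12 forms. C9-C8 drops to a single bond. C8-N2 rises to a double bond. On the right, C9 has four neighbours: the hydroxyl oxygen, C12, the other imine carbon and C8. C8 has two neighbours left, C9 and N2; it is drawn with a formal minus charge, and N2 is drawn with a formal plus charge and still has both its hydrogens. The hydroxyl group stays on C9, and the inside of each imine group stays as it was. The same eight heavy atoms stand on both sides. The bonds to hydrogen count up to seven: two on N2, one in the hydroxyl group, two in each imine group. All seven stand unchanged on the right. At the transition state three of the four named atoms, C9, C8 and C12, form a ring, and C8-N2 lies outside it. The barrier of the second reaction, kind by kind, in kcal/mol: 64.8 (electronic energy), 62.9 (with zero-point energy), 62.7 (enthalpy), 63.3 (free energy, harmonic, 1 atm), 63.2 (free energy, low modes after Grimme, 1 M).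

With the two drawings side by side, in the first reaction a hydrogen is among the atoms whose bonds form or break, in the second reaction none is; both start from one molecule and end as one; the two are paired because their electronic barriers lie within 5.0 kcal/mol, their heavy atoms within three, they share no molecule and are not of one class. The drawings differ in much else. The atom that moves is a hydrogen in the first reaction and a carbon with its imine group in the second reaction. The carbon that receives it carries a methyl group and a nitroso group in the first reaction, a hydroxyl group and an imine group in the second reaction. The pattern of the change repeats, though. In each reaction something leaves the carbon that bears the amino group and lands on the other end of the carbon-carbon double bond. In each, one bond forms, one bond breaks, one bond rises to a double bond and one drops to a single bond. Each right side carries the same pair of formal charges, minus on the carbon and plus on the amino nitrogen, and each molecule stays neutral overall. From 1 atm to 1 M neither free-energy barrier moves: in each reaction one species becomes one saddle point. The low modes' treatment after Grimme moves the first reaction's barrier by 0.0 and the second's by -0.1 kcal/mol in the last step, apart from the standard state. In electronic energy the first reaction's barrier is the higher by 4.0 kcal/mol, in free energy (low modes after Grimme, 1 M) by 2.3 kcal/mol: the gap has shrunk by 1.7 kcal/mol. Zero-point energy changes the first reaction's barrier less the second's by -1.5, the step to enthalpy by 0.0, the step to free energy by -0.3 and the last step by +0.1 kcal/mol: -1.7 kcal/mol in all, from +4.0 kcal/mol in electronic energy to +2.3 kcal/mol in free energy (low modes after Grimme, 1 M); a plus raises the first reaction's barrier against the second's. Of the four steps zero-point energy moves the gap most; among pairs of this kind (a hydrogen at the changing bonds in one reaction alone; both from one molecule to one) drawn as this one is, computed alike, in which one step leads at all, it is that step in 74 of every 100. With zero-point energy the first reaction's barrier changes by -3.4 and the second reaction's by -1.9 kcal/mol: the lower step, by 1.5 kcal/mol, is the first reaction's. C1-H1 is the bond that breaks in the reaction with the nitroso group, and it sits on C1, the carbon that also carries N10. Above 2,500 cm-1 the first reaction has six modes in the reactant and five at the saddle point, the second seven and seven; in both the first count equals the number of bonds to hydrogen atoms; C1-H1, the one bond to hydrogen that breaks in the first reaction, stands beside one such mode that is missing at its saddle point; the second reaction has no bond to hydrogen that breaks and keeps every such mode. Sorting the motions of each molecule into stretches of bonds to hydrogen and everything else, the calculation finds that the modes above 2,500 cm-1 move the first reaction's barrier by -4.8 and the second's by 0.0 kcal/mol: the first reaction's part is the lower by 4.8 kcal/mol; all other modes together move the first's by +1.4 and the second's by -1.9 kcal/mol. For our pair of drawings, one with a moving hydrogen and one with a moving carbon, as in 79 of 100 pairs of this kind, the reaction with a hydrogen among the atoms whose bonds form or break has the lower zero-point step; this share is counted over all pairs of the kind, and asks only which zero-point step is the lower. The modes above 2,500 cm-1 are the stretches of the bonds to hydrogen; in the first reaction the hydrogen whose bond breaks has no such stretch at the saddle point, and that stretch's zero-point energy comes off the barrier; all other modes together take back 3.3 kcal/mol of the 4.8 kcal/mol that the modes above 2,500 cm-1 put between the two zero-point steps.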